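At the reacting atoms, as drawn in `O=[C:9](O)[O:5][CH:1]=[CH2:6]>>O=[C:9](O)[CH2:6][CH:1]=[O:5]`, C9 carries a carbonyl oxygen and a hydroxyl group and is tied through O5 to C1, while C1 bears one hydrogen and is double-bonded to the methylene end C6. The steps of one class all share one pattern of changing bonds between the same elements; in this step a carbon-carbon bond forms, a carbon-oxygen bond breaks, a carbon-oxygen single bond becomes a double bond and a carbon-carbon double bond becomes a single bond; the members are steps that start from one molecule, taken from a public data set and computed anew. In the steps of one class the same bonds change and the same ones share an atom; the members have at most 10 non-hydrogen atoms. The reactant is a monoester of carbonic acid with a vinyl group on its ester oxygen O5: C1 is the vinyl carbon attached to O5, and C6 is the terminal one. Reactant and product are isomers. C9 changes partners: the C9-O5 bond breaks and a new bond C9-C6 forms. Inside the vinyl unit, C1-C6 drops to a single bond and C1-O5 rises to a double bond. At the saddle point C9, O5, C1 and C6 make up a ring of four atoms. The product is an aldehyde with a carboxylic acid group on its alpha carbon: C1 now bears O5 as the aldehyde oxygen, and C6 is a methylene between the aldehyde carbon C1 and the acid carbon C9. On geometries from B3LYP-D3(BJ)/def2-SVP throughout: electronic energies in the gas phase, with barriers from the minimum at the reactant end of the path. At B3LYP/def2-SVP this step's barrier is 55.0 kcal/mol, at B3LYP-D3(BJ)/def2-SVP 54.5 kcal/mol: a move by -0.5 kcal/mol. Its class, 82 steps computed alike, has a median of -0.6 kcal/mol for that change, with eight of ten from -1.8 kcal/mol to -0.1 kcal/mol: this step lies inside that span. The class's median move, -0.6 kcal/mol, is smaller than the allowance, so it is the allowance that counts; what carries over to a next step computed alike is the barrier at B3LYP/def2-SVP plus the class's median, with an allowance of 1.2 kcal/mol, as an estimate of the barrier at B3LYP-D3(BJ)/def2-SVP: eight of ten or more of the counted steps lay inside. This step itself: 55.0 kcal/mol at B3LYP/def2-SVP against 54.5 kcal/mol at B3LYP-D3(BJ)/def2-SVP, 0.5 kcal/mol apart; with the median added 54.4 kcal/mol, 0.1 kcal/mol apart: within the allowance. The 82 steps counted include this step.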